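The one bond that has to break in `C[Si](C)(C)[C:2]1=[CH:7][O:6][C:4]1(C)C>>C[Si](C)(C)[C:2](=[C:4](C)C)[CH:7]=[O:6]` is O6-C4, and no bond forms between atoms that were apart. The reactant `C[C:4]1(C)[O:6][CH:7]=[C:2]1[Si](C)(C)C` holds a four-membered ring with one oxygen atom in it. That ring runs from C2 through C7 and O6 to C4 and back to C2. C2 carries the trimethylsilyl group and stands in a double bond to C7; C4 carries two methyl groups and is joined to O6 by a single bond. The product `C[C:4](C)=[C:2]([CH:7]=[O:6])[Si](C)(C)C` holds no ring. In it C7 is doubly bonded to O6 and carries its hydrogen, while C2 carries the trimethylsilyl group and is doubly bonded to C4, which keeps its two methyl groups. O6 is bonded to C7 and C4 in the reactant, and to C7 alone in the product. C2 and C4 are neighbours in the ring and stay neighbours in the product. The drawing also asks for changes along the rest of the old ring. C7-C2 drops to a single bond. C2-C4 rises to a double bond. O6-C7 rises to a double bond.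

The step drawn here, read from left to right, is a four-electron ring opening of a 2H-oxete.

What stays open concerns the energy of this change and the place of its transition state along the path. Two conventions apply to the numbers that come next. What follows is electronic energy at B3LYP-D3(BJ)/def2-SVP in the gas phase wherever nothing else is named, with each barrier counted from the minimum at the reactant end of the path. Charges are IAO charges and bond orders are Wiberg bond orders in the IAO basis. The path has a single stage.

The atoms to look at on the way are O6 and C4, the ends of the bond that has to break. At 4% of the stretch of the path in which the bonds change the electronic energy at B3LYP-D3(BJ)/def2-SVP in the gas phase is 9.6 kcal/mol above the minimum at the reactant end of the path, with O6-C4 at 1.63 Å (bond order 0.81).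

How high is the barrier? The calculation finds a barrier in electronic energy above the minimum at the reactant end of the path at B3LYP-D3(BJ)/def2-SVP in the gas phase that comes to 24.0 kcal/mol, and beside it stands a barrier in electronic energy above the minimum at the reactant end of the path at ωB97M-V/def2-TZVP//B3LYP-D3(BJ)/def2-SVP in the gas phase that comes to 27.3 kcal/mol.

O6-C4 remains the bond to follow. How far along the path does it reach the midpoint of its change? O6-C4 reaches half of its change at 55% of the stretch of the path in which the bonds change. Where does the transition state lie? Judged by how far the bond changes have come, the transition state is late.

The separation of O6 from C4 is the measure to read once more. At 63% of the stretch of the path in which the bonds change the electronic energy at B3LYP-D3(BJ)/def2-SVP in the gas phase is 24.0 kcal/mol above the minimum at the reactant end of the path, with O6-C4 at 2.09 Å (bond order 0.39).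

From the point at 63% of that stretch the energy has 41.3 kcal/mol yet to fall to the minimum at the product end of the path. The step carries a -17.3 kcal/mol reaction energy in electronic energy between the minima at the two ends of the path at B3LYP-D3(BJ)/def2-SVP in the gas phase.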